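On seeing the two structures, the forecaster thought of a ring closure in one go, with a three-atom unit adding across a triple bond. The starting materials are easy to read. In the labelled drawings, partner A is `[CH:5]#[N+:1][NH-:2]`, which bears N1, N2 and C5, and partner B is `[CH:7]#[C:9]c1ccc(OC)cc1`, which bears C7 and C9. In partner A the atoms run C5, N1, N2 in a chain, with a formal positive charge on N1 and a formal negative charge on N2. In partner B the triple bond joins C9, which carries the methoxyphenyl ring, to C7, which carries only a hydrogen. The product `COc1ccc(-[c:9]2[cH:5][n:1][nH:2][cH:7]2)cc1` has a new five-membered ring attached to the methoxyphenyl group through C9.

The forecaster reasoned that the carbon end of the chain should be the more strongly interacting end. It therefore expected the new carbon-carbon contact to be the tighter one at the saddle point, and the nitrogen-carbon contact was expected to be the longer of the two. On the barrier, the forecaster argued that the methoxyphenyl group would raise the frontier orbitals of the alkyne and make it a reasonable partner. The forecaster also thought that having this group directly on the attacked carbon would cost something, so that the climb should be greater than for the simplest additions of this kind. Finally, the forecaster reasoned that making two single bonds and a stable ring should release a lot of energy, so that the transition state should come early with both new bonds still long.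

Now to the computed geometry. At the saddle point the reacting atoms form a ring of five atoms, and the optimised structure has C5-C9 at 2.33 Å at the transition state. On this carbon-carbon distance, the forecast of 2.22 Å for C5-C9 came out 0.11 Å too short, which counts as a hit. The other closing contact appears as N2-C7 at 2.39 Å. The forecast of 2.45 Å for N2-C7 came out 0.06 Å too long, which counts as a hit. For scale, the finished ring shows C5-C9 at 1.43 Å at the product end of the path and N2-C7 at 1.36 Å.

Distances are one way to see how much bonding is present, and bond orders are another. A word on definitions: by bond order is meant the Wiberg bond order in the IAO basis, by charge the IAO charge, at B3LYP-D3(BJ)/def2-SVP. By this measure, the bond order of C5-C9 at the transition state, 0.23, and that of N2-C7, 0.22, are about the same. The triple bond of partner B is found with a C9-C7 bond order of 2.57 at the transition state, and within partner A there is a C5-N1 bond order of 2.13. Counting progress along the whole change, on average the two forming bonds stand at 17% of their change in bond order. As for where the saddle point lies on the path, the blind forecast that the transition state would be early holds: the saddle point is early. Charge moves between the two molecules as well: partner A has given up 0.04 e of charge at the transition state.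

What remains is the energy. The convention comes before any value: the level is PBE0-D3(BJ)/def2-TZVP//B3LYP-D3(BJ)/def2-SVP in the gas phase and the energies are given in electronic energy, unless something else is named; a barrier is counted from the separated molecules. The whole reaction comes out with a -112.7 kcal/mol reaction energy in electronic energy between the separate, relaxed molecules of the two sides at PBE0-D3(BJ)/def2-TZVP//B3LYP-D3(BJ)/def2-SVP in the gas phase. For the climb to the saddle point the calculation finds a barrier in electronic energy above the separated molecules at PBE0-D3(BJ)/def2-TZVP//B3LYP-D3(BJ)/def2-SVP in the gas phase that comes to 8.7 kcal/mol. Against that figure, the blind forecast of 13.0 kcal/mol for the barrier in electronic energy above the separated molecules at PBE0-D3(BJ)/def2-TZVP//B3LYP-D3(BJ)/def2-SVP in the gas phase came out 4.3 kcal/mol too high. For steps much like this one the more reliable ωB97M-V/def2-TZVP puts the reaction energy about 3 kcal/mol higher than PBE0-D3(BJ)/def2-TZVP does, which would make it about -110 kcal/mol for this step.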